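`C1C[C@@H]2C(C)(C)CCC[C@@]2(C(Cc2c(O)c[c:4]c(c2OC)OC[CH:7]=[CH2:1])=C1C)C`

How far apart are C7 and C4 at the transition state of the step `C1C[C@@H]2C(C)(C)CCC[C@@]2(C(Cc2c(O)c[c:4]c(c2OC)OC[CH:7]=[CH2:1])=C1C)C>>C1CC[C@@]2(C)[C@H](CCC(=C2Cc2c(c[c:4]3[C@@H:7]([CH2:1])COc3c2OC)O)C)C1(C)C`? The drawing shows an attack of an aryl radical on an allyl group that makes a five-membered ring.

In the reactant, C4 is a ring carbon that carries the unpaired electron and no hydrogen. One neighbour of C4 is a ring carbon with a hydrogen. The other neighbour bears the oxygen of the allyl group, and from that oxygen a methylene links to C7, which is double-bonded to the terminal C1. Further round the ring stand a methoxy group, a bicyclic hydrocarbon group attached through a methylene, and a hydroxyl group. As drawn, C7-C4 forms and C1-C7 drops to a single bond. In the product, C7 is a member of the new ring and C1 is a methylene radical centre outside it.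

The drawing leaves several questions open. What lengths do C7-C4 and C1-C7 have at the transition state? How large is the barrier, and where does the step come out in energy?

For the alkene bond, the calculation finds C1-C7 of length 1.32 Å at the path's reactant end. Next come C7-C4 at 2.31 Å in the transition structure and C1-C7 at 1.34 Å in the transition state. Completing the set are C7-C4 at 1.52 Å at the product end and C1-C7 at 1.48 Å at the product end of the path.

For the energies, the measure is gas-phase free energy (298 K and 1 atm, Grimme's treatment of low modes), from the minimum at the start of the path. Both geometries and energies were computed with OrbMol v2, which is a neural network potential. The calculation returns a 2.9 kcal/mol barrier for this ring closure. For the step as a whole, it arrives at a reaction energy that comes to -33.3 kcal/mol from the first minimum to the last. The path began from a single initial conformer. The potential approximates ωB97M-V with def2-TZVPD.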